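Notes to self, reading the drawing of `[O:5]=[C:4]=[CH2:8].C=[C:3](C#N)[NH:7]C>>C=[C:3](C#N)[CH2:8][C:4](=[O:5])[NH:7]C`: on the enamine side C3 carries a cyano group, a terminal methylene and N7, and N7 carries a methyl group and one hydrogen; on the ketene side C4 sits between O5 and the methylene carbon C8, doubly bonded to both. This step is classed by the bonds that change in it: a carbon-carbon bond forms, a carbon-nitrogen bond forms, a carbon-nitrogen bond breaks and a carbon-carbon double bond becomes a single bond; the other members are steps that start from two molecules, taken from a public data set and computed anew, that share this pattern. The sorting looks at the changing bonds and at which of them share an atom, at nothing beyond in the molecules; the members hold up to 10 non-hydrogen atoms.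

The two molecules are ketene, `[CH2:8]=[C:4]=[O:5]`, and an enamine, `C=[C:3](C#N)[NH:7]C`, an acrylonitrile with a methylamino group on its alpha carbon. C8-C3 forms, so the methylene end of the ketene joins the carbon that holds the cyano group. N7-C4 forms, which puts the nitrogen on the central carbon of the ketene, and N7-C3 breaks, which takes it off the enamine carbon. C8-C4 drops to a single bond. At the saddle point C3, N7, C4 and C8 form a ring of four atoms, and O5 lies outside it. The product, `C=[C:3](C#N)[CH2:8][C:4](=[O:5])[NH:7]C`, is a secondary amide: C4 bears O5, N7 and C8, and C3 bears C8 where N7 stood, next to its cyano group and terminal methylene.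

Geometries from B3LYP-D3(BJ)/def2-SVP; on them electronic energies in the gas phase, barriers from the separated molecules. This step's barrier reads 53.6 kcal/mol at M06-2X/def2-TZVP and 52.8 kcal/mol at ωB97M-V/def2-TZVP, a move by -0.8 kcal/mol. Eight of ten of the 217 steps of its class computed alike show a move between -2.0 kcal/mol and +0.2 kcal/mol, with a median of -0.9 kcal/mol: this step lies inside that span. The class's median move, -0.9 kcal/mol, is smaller than the allowance, so it is the allowance that counts; for a next step computed alike expect the barrier at ωB97M-V/def2-TZVP within 1.1 kcal/mol of its barrier at M06-2X/def2-TZVP plus the class's median: eight of ten or more of the counted steps lay inside. With nothing added this step's barriers at M06-2X/def2-TZVP and at ωB97M-V/def2-TZVP lie 0.8 kcal/mol apart; with the median added the sum reads 52.7 kcal/mol and misses by 0.1 kcal/mol: within the allowance. This step belongs to the 217 steps counted.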